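The reacting atoms carry their groups in plain view in `CC[C:1]#[N+:8][CH2-:3].CCS[CH:5]=[CH2:7]>>CCS[C@@H:5]1[CH2:3][N:8]=[C:1](CC)[CH2:7]1`: an ethyl group on C1, two hydrogens on C3, a sulfur with its own ethyl group on C5, two hydrogens on C7. As drawn, from left to right, this step is a 1,3-dipolar cycloaddition of a nitrile ylide to an alkene.

The nitrile ylide, `CC[C:1]#[N+:8][CH2-:3]`, has C1, N8 and C3 in a row. C1 is tied to N8 by a triple bond and bears the ethyl group as its one substituent. N8 stands in the middle with a formal positive charge and has no substituent of its own. C3 is a methylene end with a formal negative charge. The alkene, `CCS[CH:5]=[CH2:7]`, is ethyl vinyl sulfide. Its double bond runs between C5 and C7. C5 holds the sulfur and one hydrogen, and C7 is a methylene end.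

C1 and C3, the two ends of the row, are the atoms that meet the alkene. Two bonds form. C1-C7 joins the ethyl-bearing carbon of the ylide to the methylene end of the alkene, and C3-C5 joins the methylene end of the ylide to the sulfur-bearing carbon. C7-C5 drops to a single bond.

The product, `CCS[C@@H:5]1[CH2:3][N:8]=[C:1](CC)[CH2:7]1`, has a new five-membered ring made of C1, C7, C5, C3 and N8, and both formal charges are gone. N8 now bears a double bond to C1 and no hydrogen. C5 is now a stereocentre, with the sulfur and one hydrogen on it.

Geometries from B3LYP-D3(BJ)/def2-SVP; on them electronic energies in the gas phase, barriers from the complex of the two partners. From the separated molecules this step's barrier at B3LYP-D3(BJ)/def2-SVP reads 1.9 kcal/mol; they first bind to a complex 6.8 kcal/mol below them, and from that complex the barriers here are counted. One caution: in a basis of this size each partner borrows the other's basis functions once the two are close, which lowers the complex and the transition state by a few kcal/mol against the separated molecules (basis-set superposition). From B3LYP-D3(BJ)/def2-SVP to ωB97M-V/def2-TZVP this step's barrier goes from 8.7 kcal/mol to 9.2 kcal/mol: by +0.5 kcal/mol. The class's own record, 193 steps computed alike: a median move of +1.3 kcal/mol, eight of ten from +0.5 kcal/mol to +1.9 kcal/mol: this step lies at the lower edge of that span. A next step of this class computed alike: its barrier at B3LYP-D3(BJ)/def2-SVP plus the class's median, give or take 0.8 kcal/mol, is what to expect at ωB97M-V/def2-TZVP: it held in eight of ten or more of these steps. For this step the sum is 10.0 kcal/mol and the barrier at ωB97M-V/def2-TZVP 9.2 kcal/mol: 0.8 kcal/mol apart, within the allowance; with nothing added the two barriers lie 0.5 kcal/mol apart; this step is itself among the 193 steps counted.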